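Start with the selenium atom of `CC[Se@@](=O)c1ccc(Cl)cc1`. What sits on it? Three groups: an oxygen drawn with a double bond, an ethyl group, and a benzene ring that carries a chlorine opposite the selenium. The selenium is drawn as a stereocentre. Now put the labels on: `Clc1ccc([Se@@:3]([CH2:4][CH3:9])=[O:2])cc1>>[CH2:9]=[CH2:4].Clc1ccc([Se:3][OH:2])cc1`

The step drawn here, read from left to right, is a selenoxide syn elimination.

Which atoms take part? Se3 is the selenium and O2 is its oxygen. C4 is the methylene carbon of the ethyl group, bonded directly to Se3. C9 is the methyl carbon, bonded to C4 and bearing three hydrogens, and H9 is the one of those three that moves. Read along the chain and you meet Se3, C4, C9 and H9, with O2 attached to Se3.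

Which bonds must change? Two bonds break: H9-C9 and C4-Se3. One new bond forms, H9-O2. So the hydrogen on the methyl carbon ends up on the oxygen of the selenium, and the ethyl group is cut from Se3. And the bond between the two carbons? C9-C4 is a single bond in the reactant, and it rises to a double bond, while Se3-O2 drops from a double bond to a single bond. What about the benzene ring and its chlorine? None of their bonds stands among those that change, and the ring stays on Se3.

What do you have at the end? Two molecules. One is ethene, `[CH2:9]=[CH2:4]`, with two hydrogens on each carbon. The other is `[OH:2][Se:3]c1ccc(Cl)cc1`, in which Se3 holds the ring and O2, and O2 bears the former H9.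

Both barriers count from the reactant at its lowest located minimum, at B3LYP-D3(BJ)/def2-SVP, with geometries and harmonic frequencies of that level, as an ideal gas at 298.15 K and 1 atm; in this class one molecule passes through the saddle point. Added here are the changes in zero-point energy and thermal enthalpy and the entropy term, which is minus the temperature times the change in entropy. 18.9 kcal/mol in electronic energy, 15.8 kcal/mol in free energy: a correction of -3.1 kcal/mol. Four in five of 69 counted reactions of the class show a correction from -4.3 kcal/mol to -3.0 kcal/mol, median -3.6 kcal/mol; here it lies inside that range. For a further reaction of the class: its electronic barrier less 3.6 kcal/mol, margin 0.7 kcal/mol: enough in at least four of five counted reactions. 18.9 kcal/mol less 3.6 kcal/mol leaves 15.3 kcal/mol; computed: 15.8 kcal/mol; the gap, 0.5 kcal/mol, lies inside the margin. On the same geometries the more reliable ωB97M-V/def2-TZVP gives this step an electronic barrier of 26.7 kcal/mol.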